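A: Look at the groups around the reacting atoms in `CC(=O)[C:2]1=[C:5](C(F)(F)F)[N:8](C)[C:1](=[O:9])[C:4]1=O>>CC(=O)[C:2](/[C:5](C(F)(F)F)=[N:8]/C)=[C:4]=O.[C-:1]#[O+:9]`. The ring of the reactant has five atoms. C1 carries the carbonyl oxygen O9 and sits between N8 and C4. C4 is a carbonyl carbon as well. N8 bears a methyl group, C5 beside it bears the trifluoromethyl group, and C2 bears the acetyl group.

B: As drawn, from left to right, this step is a loss of carbon monoxide from a pyrrole-2,3-dione to an imidoylketene.

A: Yes. N8-C1 breaks and C1-C4 breaks, so the ring opens at both sides of C1.

B: Which atoms leave, and what remains?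

A: C1 departs with O9 as `[C-]#[O+]`. The remaining chain is `C/[N:8]=[C:5](/[C:2](=[C:4]=O)C(C)=O)C(F)(F)F`. In the drawing, N8-C5 rises to a double bond and C4-C2 rises to a double bond. C2-C5 drops to a single bond. The methyl, trifluoromethyl and acetyl groups stay on N8, C5 and C2.

B: Then two questions are open. How high is the saddle point on this path? And how does that figure vary with the method applied to the same structures?

A: The level is ωB97M-V/def2-TZVP//B3LYP-D3(BJ)/def2-SVP in the gas phase, the energies are given in electronic energy and a barrier is counted from the minimum at the reactant end of the path, unless something else is named. The calculation finds a barrier that comes to 40.9 kcal/mol in electronic energy above the minimum at the reactant end of the path at ωB97M-V/def2-TZVP//B3LYP-D3(BJ)/def2-SVP in the gas phase.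

B: That is one value for one saddle point. What do the other levels give on those geometries?

A: With the saddle point and the minima on both sides kept as optimised at B3LYP-D3(BJ)/def2-SVP, the barrier in electronic energy above the minimum at the reactant end of the path in the gas phase comes to 43.7 kcal/mol at B3LYP-D3(BJ)/def2-SVP, 42.4 kcal/mol at M06-2X/6-31G(d), 40.0 kcal/mol at M06-2X/def2-TZVP, 44.6 kcal/mol at ωB97X-D/def2-TZVP and 40.9 kcal/mol at ωB97M-V/def2-TZVP.

B: Now take the level of the geometries as the reference. What does each comparison show?

A: For the first comparison, in electronic energy in the gas phase, the change from B3LYP-D3(BJ)/def2-SVP to M06-2X/6-31G(d)//B3LYP-D3(BJ)/def2-SVP lowers the barrier, counted from the minimum at the reactant end of the path, by 1.3 kcal/mol. Next in line, in electronic energy in the gas phase, the change from B3LYP-D3(BJ)/def2-SVP to M06-2X/def2-TZVP//B3LYP-D3(BJ)/def2-SVP lowers the barrier, counted from the minimum at the reactant end of the path, by 3.7 kcal/mol. For the third, in electronic energy in the gas phase, the change from B3LYP-D3(BJ)/def2-SVP to ωB97X-D/def2-TZVP//B3LYP-D3(BJ)/def2-SVP moves the barrier, counted from the minimum at the reactant end of the path, by 0.9 kcal/mol: the two values count as about the same.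

B: And where does the step lead, once the two fragments have parted?

A: The path shows a 33.1 kcal/mol reaction energy in electronic energy between the minima at the two ends of the path at B3LYP-D3(BJ)/def2-SVP in the gas phase. It also shows a 23.2 kcal/mol reaction energy in electronic energy between the minima at the two ends of the path at ωB97M-V/def2-TZVP//B3LYP-D3(BJ)/def2-SVP in the gas phase.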